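`C[CH2:7]C.C=[C-:8]/[NH+:1]=[N:5]\O`

Let us draw the ring of atoms in which the bonds change, and count it round: C7, H7, N5, N1, C8, and back to C7, five atoms. Three of them come from one partner and two from the other. The one partner is propane, `C[CH2:7]C`, and it brings the central carbon C7 and the hydrogen H7 that sits on it. The other is `C=[C-:8]/[NH+:1]=[N:5]\O`, a chain in which the formally negative carbon C8 is bonded to the formally positive nitrogen N1, which is drawn with a double bond to N5, and N5 carries the hydroxyl group. C8 also carries a terminal methylene group through a double bond that stays where it is.

Now we write the product next to them, `C=[C:8]([NH:1][NH:5]O)[CH:7](C)C`, and read off what has to happen. C7-C8 forms, so the isopropyl group ends up on the vinyl carbon. N5-H7 forms, so the hydrogen ends up on the nitrogen that bears the hydroxyl group. C7-H7 breaks. Between the two nitrogens, N5-N1 drops to a single bond, and both formal charges are gone in the product. The whole event is `C[CH2:7]C.C=[C-:8]/[NH+:1]=[N:5]\O>>C=[C:8]([NH:1][NH:5]O)[CH:7](C)C`.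

What do we want to know, then? Where do the atoms of the ring stand at the two ends of the stretch in which the bonds change, and what is the energy there? Where on that stretch does the transition state lie? How high is the barrier? And does the path hold a resting place between the partners and the product?

Before we put anything on the board we fix our conventions. For the energies, the level is B3LYP-D3(BJ)/def2-SVP in the gas phase and the energies are given in electronic energy, unless something else is named; a barrier is counted from the complex of the two partners. For the bonds, by bond order is meant the Wiberg bond order in the IAO basis, by charge the IAO charge.

We start at the reactant end and look at the two contacts across the gap, carbon to carbon and nitrogen to hydrogen, and at the bond that still holds H7 on C7. The calculation gives that at 1% of the stretch of the path in which the bonds change the electronic energy at B3LYP-D3(BJ)/def2-SVP in the gas phase is 24.3 kcal/mol above the complex of the two partners, with C7-C8 at 2.60 Å (bond order 0.04), N5-H7 at 1.86 Å (0.05), C7-H7 at 1.08 Å (0.88).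

Next we ask about the top of the path. According to the calculation, the transition state comes at 40% of the stretch of the path in which the bonds change, and judged by how far the bond changes have come, the transition state is early. As for a resting place, the path runs in one stage.

How high is that top? The calculation gives a 38.8 kcal/mol barrier in electronic energy above the complex of the two partners at B3LYP-D3(BJ)/def2-SVP in the gas phase. With single-point energies on the same geometries it gives a 37.1 kcal/mol barrier in electronic energy above the complex of the two partners at ωB97M-V/def2-TZVP//B3LYP-D3(BJ)/def2-SVP in the gas phase.

What remains is the product end. There we look at the same three pairs of atoms again: at what holds C7 to C8, at where H7 now sits between N5 and C7, and at the energy against our zero. The calculation shows that at 96% of the stretch of the path in which the bonds change the electronic energy at B3LYP-D3(BJ)/def2-SVP in the gas phase is -5.8 kcal/mol above the complex of the two partners, with C7-C8 at 1.91 Å (bond order 0.86), N5-H7 at 1.02 Å (0.88), C7-H7 at 2.07 Å (0.02).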